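A: What does `[N-:8]=[N+:7]=[O:5].COc1cccc(C[C:3]#[CH:1])c1>>COc1cccc(C[c:3]2[n:8][n:7][o:5][cH:1]2)c1` do to its atoms, and how far does its barrier depend on the way it is calculated?

B: Two bonds have to be made, O5-C1 and N8-C3, and none has to break outright. As drawn, from left to right, this step is a 1,3-dipolar cycloaddition of nitrous oxide to an alkyne. One partner, `[N-:8]=[N+:7]=[O:5]`, is a chain of three atoms, N8, N7 and O5, joined by two double bonds, with the formal negative charge on N8 and the formal positive charge on N7. The other partner, `[CH:1]#[C:3]Cc1cccc(OC)c1`, has a triple bond between C1 and C3. C1 bears a hydrogen, while C3 bears a methylene group that links it to a benzene ring, and that ring carries a methoxy group meta to the link. O5 forms its new bond to the hydrogen-bearing C1, and N8 forms its new bond to C3. O5-N7 drops to a single bond, and C1-C3 gives up its triple bond. The product, `COc1cccc(C[c:3]2[cH:1][o:5][n:7][n:8]2)c1`, has a new five-membered ring and no formal charges: C1 now bears O5 and its hydrogen, and C3 bears N8 and the methylene group.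

On geometries from B3LYP-D3(BJ)/def2-SVP throughout: electronic energies in the gas phase, with barriers from the separated molecules. 27.6 kcal/mol at B3LYP/def2-SVP, 23.6 kcal/mol at B3LYP-D3(BJ)/def2-SVP: this step's barrier moves by -4.0 kcal/mol between the two. Computed alike, 119 steps of its class show a median move of -4.4 kcal/mol; eight of ten moves range from -5.2 kcal/mol to -3.9 kcal/mol: this step lies inside that span. Take what B3LYP/def2-SVP gives for the barrier of a next step computed alike, add the class's median, and the result estimates the B3LYP-D3(BJ)/def2-SVP barrier within an allowance of 0.8 kcal/mol: in eight of ten cases or more a counted step stayed within the allowance. Before anything is added, this step's two barriers stand 4.0 kcal/mol apart; after the median is added the sum, 23.2 kcal/mol, stands 0.4 kcal/mol away, within the allowance. This step is itself among the 119 steps counted.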